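Start with the ring of atoms in which the bonds change, and start from the drawing: `CO[c:5]1o[cH:2][cH:3][cH:7]1.CCC(=O)/[CH:9]=[CH:4]\C>>CCC(=O)[C@@H:9]1[C@@H:2]2O[C@@:5](OC)([CH:7]=[CH:3]2)[C@@H:4]1C`. At the saddle point the reacting atoms form a ring of six atoms: C5, C7, C3 and C2 from `CO[c:5]1[cH:7][cH:3][cH:2]o1`, C9 and C4 from `C/[CH:4]=[CH:9]\C(=O)CC`. What must happen in that ring? Two bonds form, C5-C4 and C2-C9. C4-C9 drops to a single bond, C5-C7 and C3-C2 each drop to a single bond, and C7-C3 rises to a double bond. C5 carries the methoxy group and the ring oxygen, C9 the propanoyl group, C4 the methyl group. The saddle point is exo, with the propanoyl carbonyl group s-cis to the reacting C4-C9 double bond. The step drawn here, read from left to right, is a Diels-Alder reaction.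

What has to be known about the height of the barrier? The level comes ahead of any number. The saddle point and the minima on both sides were optimised at B3LYP-D3(BJ)/def2-SVP, and each further level named here is a single point on those geometries. The level is B3LYP-D3(BJ)/def2-SVP in the gas phase, the energies are given in electronic energy and a barrier is counted from the separated molecules, unless something else is named. Three questions stay open. How high is the barrier at that level? What do the other levels make of the same saddle point? By how much, and in which direction, does each stand apart from the geometry's own level?

The geometry's own level comes first, and the calculation has a 20.1 kcal/mol barrier at B3LYP-D3(BJ)/def2-SVP in the gas phase, in electronic energy, above the separated molecules. What stands in the same basis set once the dispersion term is left out? That single point shows a 30.9 kcal/mol barrier at B3LYP/def2-SVP//B3LYP-D3(BJ)/def2-SVP in the gas phase, in electronic energy, above the separated molecules. And another functional on that basis set? Here the calculation returns a 22.2 kcal/mol barrier at ωB97X-D/def2-SVP//B3LYP-D3(BJ)/def2-SVP in the gas phase, in electronic energy, above the separated molecules. A new functional and a new basis set come next, with a 20.7 kcal/mol barrier at M06-2X/6-311+G(d,p)//B3LYP-D3(BJ)/def2-SVP in the gas phase, in electronic energy, above the separated molecules. The last level brings a 23.0 kcal/mol barrier at ωB97M-V/def2-TZVP//B3LYP-D3(BJ)/def2-SVP in the gas phase, in electronic energy, above the separated molecules.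

What does each level say of the two ends of the path? The geometry's own level has a reaction energy of -10.0 kcal/mol at B3LYP-D3(BJ)/def2-SVP in the gas phase, in electronic energy, between the separate, relaxed molecules of the two sides. The next single point stands at a reaction energy of 0.9 kcal/mol at B3LYP/def2-SVP//B3LYP-D3(BJ)/def2-SVP in the gas phase, in electronic energy, between the separate, relaxed molecules of the two sides. The one after it shows a reaction energy of -16.3 kcal/mol at ωB97X-D/def2-SVP//B3LYP-D3(BJ)/def2-SVP in the gas phase, in electronic energy, between the separate, relaxed molecules of the two sides. Then comes a reaction energy of -15.3 kcal/mol at M06-2X/6-311+G(d,p)//B3LYP-D3(BJ)/def2-SVP in the gas phase, in electronic energy, between the separate, relaxed molecules of the two sides. The last entry is a reaction energy of -15.9 kcal/mol at ωB97M-V/def2-TZVP//B3LYP-D3(BJ)/def2-SVP in the gas phase, in electronic energy, between the separate, relaxed molecules of the two sides.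

How far apart do the barriers stand, then? The dispersion term is the first thing to check: at B3LYP-D3(BJ)/def2-SVP, in electronic energy, the D3(BJ) dispersion term lowers the barrier, counted from the separated molecules, by 10.8 kcal/mol. Now the other levels, in the same order. Against the geometry's own level, with B3LYP-D3(BJ)/def2-SVP as the reference, ωB97X-D/def2-SVP//B3LYP-D3(BJ)/def2-SVP gives a barrier, counted from the separated molecules, that is 2.1 kcal/mol higher, in electronic energy in the gas phase. The next question concerns the new basis set, and with B3LYP-D3(BJ)/def2-SVP as the reference, M06-2X/6-311+G(d,p)//B3LYP-D3(BJ)/def2-SVP moves the barrier, counted from the separated molecules, by no more than 0.6 kcal/mol, in electronic energy in the gas phase: the two values count as about the same. One level remains: with B3LYP-D3(BJ)/def2-SVP as the reference, ωB97M-V/def2-TZVP//B3LYP-D3(BJ)/def2-SVP gives a barrier, counted from the separated molecules, that is 2.9 kcal/mol higher, in electronic energy in the gas phase.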